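`C[C:3](C)=[O+:4][O-:9].C[OH:1]`

C3 carries two methyl groups and a double bond to O4. O4 bears a formal positive charge and is joined to O9, a terminal oxygen with a formal negative charge, so the atoms C3, O4 and O9 form a chain. C3 bears no hydrogen, and neither does O4 or O9 on the left-hand side. The second molecule has a methyl group on O1, and O1 also bears the hydrogen H1. The reaction as drawn is `C[C:3](C)=[O+:4][O-:9].C[OH:1]>>C[C:3](C)([O:4][OH:9])[O:1]C`. As drawn, from left to right, this step is a gas-phase addition of the O-H bond of a single water or alcohol molecule across a carbonyl oxide. On the right-hand side C3 has four single bonds, to its two methyl groups, to O4 and to O1, and the chain now ends in O9 bearing the former H1; the formal charges are gone. O1 keeps its methyl group. O4 and O9 stay bonded to each other on both sides. Two bonds form, C3-O1 and O9-H1, and one breaks, O1-H1. C3-O4 drops to a single bond. H1 therefore moves from O1 to O9 and O1 ends up on C3, so the two reactants are joined in one molecule.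

The path is followed here through its energy and through the orders and lengths of these bonds. Unless something else is named, an energy here is an electronic energy at B3LYP-D3(BJ)/def2-SVP in the gas phase, and a barrier is counted from the complex of the two partners. The bond orders are of Wiberg's kind, in the IAO basis and the charges are IAO charges. The atoms to watch are C3, O1, O9 and H1. 26% into the stretch of the path in which the bonds change, the electronic energy at B3LYP-D3(BJ)/def2-SVP in the gas phase stands at 7.9 kcal/mol above the complex of the two partners; C3-O1 is 2.11 Å long (bond order 0.24), O9-H1 is 1.52 Å long (0.24), O1-H1 is 1.05 Å long (0.64). Where does the transition state lie? The transition state comes at 33% of the stretch of the path in which the bonds change. Judged by how far the bond changes have come, the transition state is early. How high does it stand above the complex? The calculation gives a barrier in electronic energy above the complex of the two partners at B3LYP-D3(BJ)/def2-SVP in the gas phase that comes to 8.3 kcal/mol. Beside it stands a barrier in electronic energy above the complex of the two partners at ωB97M-V/def2-TZVP//B3LYP-D3(BJ)/def2-SVP in the gas phase that comes to 8.2 kcal/mol. The path has a single stage. Do O9-H1 and O1-H1 change together or one after the other? Along the path O9-H1 and O1-H1 change together. At the transition state, O9-H1 and O1-H1 are about equally far along. Where along the stretch does each of the three bonds reach the midpoint of its change? C3-O1 is half changed at 44% of the stretch of the path in which the bonds change, O9-H1 is half changed at 42% of that stretch, and O1-H1 is half changed at 42% of that stretch.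

Past the transition state, the bonds to read are once more C3-O1, O9-H1 and O1-H1. 76% into the stretch of the path in which the bonds change, the electronic energy at B3LYP-D3(BJ)/def2-SVP in the gas phase stands at 14.1 kcal/mol below the complex of the two partners; C3-O1 is 1.65 Å long (bond order 0.77), O9-H1 is 0.99 Å long (0.74), O1-H1 is 1.64 Å long (0.13). The point at 76% of that stretch is not the path's end: its energy stands 13.3 kcal/mol above the minimum at the product end of the path. The step as a whole has a reaction energy of -27.4 kcal/mol in electronic energy between the minima at the two ends of the path at B3LYP-D3(BJ)/def2-SVP in the gas phase.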